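`c1ccc(O/[C:3](=[CH:2]/[CH:1]=[CH2:4])[CH:5]=[CH2:7])cc1>>c1ccc(O[C:3]2=[CH:5][CH2:7][CH2:4][CH:1]=[CH:2]2)cc1`

`CC(=O)c1ccc(/[C:3](=[CH:2]/[CH:1]=[CH2:4])[CH:5]=[CH2:7])cc1>>CC(=O)c1ccc([C:3]2=[CH:5][CH2:7][CH2:4][CH:1]=[CH:2]2)cc1`

Read from left to right, both reactions drawn here are of one class: each is a 6 pi electrocyclic ring closure.

What stays the same in both: an open chain of six carbons, running C4, C1, C2, C3, C5, C7, with double bonds drawn at C4-C1, C2-C3 and C5-C7. That makes each molecule a conjugated triene with a methylene end at C4 and another at C7. The chain has one substituent, and it stands on C3.

The bond changes are the same for the phenoxy member and the 4-acetylphenyl member. C4-C7 forms between the two methylene ends, and no bond breaks. C4-C1 drops to a single bond, C2-C3 drops to a single bond, and C5-C7 drops to a single bond. C1-C2 rises to a double bond, and C3-C5 rises to a double bond.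

The one change is the group on C3. In the phenoxy member, C3 carries an oxygen, and that oxygen carries a phenyl ring. In the 4-acetylphenyl member, C3 is bonded directly to a benzene ring, with the acetyl group para to that attachment.

C3 is neither end of the new bond. It is bonded to C5, and C5 is bonded to C7, so the group's attachment point lies two bonds from C7 and three from C4. C3 does take part in the shift of double bonds.

Each product is a cyclohexadiene with its double bonds at C1-C2 and C3-C5, methylene carbons at C4 and C7, and the group on C3.

No lower barrier is named where the two lie within 1.0 kcal/mol; the two barriers have the same kind of zero: the reactant at its lowest located minimum; the energies in both media rest on the geometries optimised in the gas phase; all barriers here are electronic energies from one level, B3LYP-D3(BJ)/def2-SVP.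

For the phenoxy member the barrier in the gas phase is 27.9 kcal/mol, for the 4-acetylphenyl member it is 26.6 kcal/mol; the gap is 1.3 kcal/mol, and the lower barrier is the 4-acetylphenyl member's.

The phenoxy member comes to a barrier of 28.0 kcal/mol in a conductor-like polarizable continuum model of toluene, the 4-acetylphenyl member to one of 26.6 kcal/mol; the 4-acetylphenyl member's is the lower by 1.4 kcal/mol.

The phenoxy member's barrier moves by +0.1 kcal/mol from the gas phase to the conductor-like model of toluene, the 4-acetylphenyl member's by 0.0 kcal/mol; taken as the 4-acetylphenyl member's barrier less the phenoxy member's, the gap is -1.3 kcal/mol in the gas phase and -1.4 kcal/mol in the conductor-like model of toluene, a move of 0.1 kcal/mol.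

Across 146 counted pairs of 97 reactions in this class, barriers move by 0.1 kcal/mol in the median, gaps by 0.1 kcal/mol, each taken without its sign; in eight of ten pairs the gap moves by 0.2 kcal/mol at most; taken over the 92 pairs whose gap is called in the gas phase: the same order in the conductor-like model of toluene in 87, the other order in none, too close to call in 5; the class's count takes in this pair too.

With a further pair of the class in view, the gap in the gas phase stands for the gap in the conductor-like model of toluene, give or take 0.2 kcal/mol in eight cases of ten; a barrier's own median move, 0.1 kcal/mol, does not exceed a gap's 0.1 kcal/mol; what is counted is what the change of medium does to a pair's gap, not the error of the continuum model.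

The gap of this pair moves by 0.1 kcal/mol, which lies within the 0.2 kcal/mol that covers eight cases of ten; the 4-acetylphenyl member has the lower barrier in the gas phase and in the conductor-like model of toluene alike: the order holds.

How often such an estimate holds was counted on some computed cases of the class; for further cases it may hold less often.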